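Let me write the step down: `c1c(ccc(Oc2ccccc2)c1)NC(=O)N1CCN(c2cnnc3cc(OC)[c:7](OC)[cH:2]c23)CC1.[CH3:1]>>O=C(N1CCN(c2c3[C@H:2]([C:7](C(=Cc3nnc2)OC)OC)[CH3:1])CC1)Nc1ccc(Oc2ccccc2)cc1`. One bond has to be made: C2-C1, between the ring carbon C2 and the carbon of the methyl radical. As drawn, no bond breaks. C2-C7 becomes a single bond. What happens here is an addition of a small carbon radical to a ring carbon of a six-membered aromatic ring.

Now the neighbours. In the substrate, C2 carries one hydrogen and is bonded to C7 and to a ring-fusion carbon. C7 carries a methoxy group, and the ring carbon beside it carries the other methoxy group. The ring-fusion carbon is bonded to the carbon that bears the piperazine nitrogen. In the product, C2 carries both the hydrogen and the methyl group. C7 is drawn as the carbon radical, with its methoxy group on it.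

Two questions on geometry come now. How close is the methyl carbon to C2 in the transition structure? And how much has C2-C7 stretched there?

I take the new bond. The optimised structure has C2-C1 of length 2.21 Å in the transition state, and C2-C1 measuring 1.55 Å at the product end.

Now the ring bond. I set three pictures side by side: C2-C7 measuring 1.36 Å in the path's first minimum, C2-C7 measuring 1.39 Å at the saddle point and C2-C7 measuring 1.50 Å at the end of the path.

That leaves the energy. How high is the transition state? For the energies, gas-phase electronic energy is meant, counted from the separate molecules. The neural network potential OrbMol v2 gave the energies and coordinates. The computation yields a barrier that comes to 4.0 kcal/mol. The path started from a single starting conformer.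

Where does the step finish? I write down a reaction energy of -23.3 kcal/mol between the separate, relaxed molecules of both sides. The potential was built to copy ωB97M-V in def2-TZVPD. To match DFT on steps of this kind, the energy of the separated reactants was raised by four tenths of a kcal/mol.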